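In `C[N:5]1[CH2:1][CH2:6][C:7]1=O` a methyl group sits on N5 and a carbonyl oxygen sits on C7, the ring carbon bonded to N5. The remaining ring atoms, C1 and C6, are methylene carbons: each bears two hydrogens and has no substituent beyond them. The ring holds four atoms, linked in the sequence N5, C1, C6, C7 and closed by the bond from C7 back to N5. C1 is thus the ring carbon on the nitrogen side, and C6 the ring carbon on the carbonyl side. Every atom of the molecule is accounted for by these groups, and no atom bears a formal charge.

The step as drawn is `C[N:5]1[CH2:1][CH2:6][C:7]1=O>>C[N:5]=[C:7]=O.[CH2:1]=[CH2:6]`.

As drawn, from left to right, this step is a [2+2] cycloreversion of a beta-lactam to an alkene and an isocyanate.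

One molecule stands on the left of the equation and two stand on the right, and each of the four ring bonds is involved in the change. The equation names the bonds that differ between its two sides. It gives no sequence for these changes and no structure between those two sides.

Two bonds break: C6-C7, between a methylene carbon and the carbonyl carbon, and C1-N5, between the other methylene carbon and the nitrogen. These two bonds share no atom, so the ring divides into two pairs of former ring neighbours, C1 with C6 and N5 with C7. The methyl group remains on N5, the oxygen on C7, and the hydrogens on C1 and C6. C6-C1 rises to a double bond in `C=C`, whose two methylene ends now bear only each other and their hydrogens. N5-C7 rises to a double bond in `C[N:5]=[C:7]=O`, where C7 now bears double bonds to N5 and to oxygen, and N5 bears the methyl group and C7.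

Counted from the reactant at its lowest located minimum; in this class one molecule passes through the saddle point; all at B3LYP-D3(BJ)/def2-SVP, geometries and harmonic frequencies too, as an ideal gas at 298.15 K and 1 atm. Added here are the changes in zero-point energy and thermal enthalpy and the entropy term, which is minus the temperature times the change in entropy. 59.0 kcal/mol in electronic energy, 54.3 kcal/mol in free energy: a correction of -4.7 kcal/mol. By itself the entropy term is -1.8 kcal/mol: on one molecule's way to the saddle point, translation and nearly all rotation stay as they were. Four in five of 43 counted reactions of the class show a correction from -4.8 kcal/mol to -2.3 kcal/mol, median -3.8 kcal/mol; here it lies inside that range. What to try on a further reaction of the class: take off 3.8 kcal/mol, allow a margin of 1.5 kcal/mol; at least four cases in five stayed inside that. Here: 55.2 kcal/mol with the median correction, 54.3 kcal/mol by the calculation: 0.9 kcal/mol apart, inside the margin.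

How often such an estimate holds was counted on some computed cases of the class; for further cases it may hold less often.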